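`C/[C:8](C1OCCO1)=[S+:7]\[O-:1].C[C:6]#[C:9]Br>>C[C@:8]1(C2OCCO2)[S:7][O:1][C:6](C)=[C:9]1Br`

`C/[C:8](c1c(F)c(F)c(F)c(F)c1F)=[S+:7]\[O-:1].C[C:6]#[C:9]Br>>C[C@@:8]1(c2c(F)c(F)c(F)c(F)c2F)[S:7][O:1][C:6](C)=[C:9]1Br`

One class holds both reactions shown: taken from left to right as drawn, either one is a 1,3-dipolar cycloaddition of a sulfine (a thiocarbonyl oxide) to an alkyne.

The single change between the two structures is the group on C8: a 1,3-dioxolan-2-yl group in the 1,3-dioxolan-2-yl member, a pentafluorophenyl group in the pentafluorophenyl member. The 1,3-dioxolan-2-yl group is a saturated five-membered ring with two oxygen atoms, joined to C8 through the carbon between those oxygens. The pentafluorophenyl group is a benzene ring with fluorine on each of its five free positions. On the left-hand side of each reaction stand two molecules. One is the sulfine, in which C8 carries a methyl group and the varied group and is double-bonded to S7, with S7 positive and O1 negative in the drawing. The other is the alkyne: C6 bears a methyl group, C9 bears bromine, and a triple bond joins them. On the right-hand side of each reaction stands one molecule, with a five-membered ring of C8, S7, O1, C6 and C9. The changes are the same for both members. The right-hand side has two bonds that the left-hand side lacks: C8-C9 and O1-C6. C8-S7 drops to a single bond, C9-C6 is a double bond on the right-hand side, and the two formal charges are gone. The varied group stands directly on C8 on both sides: on the left on the carbon of the C8-S7 double bond, on the right on a ring atom bonded to S7 and C9.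

Two reaction energies within 1.0 kcal/mol of each other are too close to call; otherwise the more negative one is named as the lower; a reaction energy is, for both members, the difference between the separate, relaxed molecules of the two sides, left-hand side subtracted from right-hand side; reactants and products keep the structures optimised at B3LYP-D3(BJ)/def2-SVP, at whichever level their energy is computed; the four reaction energies are electronic energies, computed for the gas phase.

The reaction energies at B3LYP-D3(BJ)/def2-SVP are -69.4 kcal/mol (the 1,3-dioxolan-2-yl member) and -62.4 kcal/mol (the pentafluorophenyl member): a difference of 7.0 kcal/mol, and the 1,3-dioxolan-2-yl member lies lower.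

The 1,3-dioxolan-2-yl member has a reaction energy of -51.2 kcal/mol at B3LYP-D3(BJ)/def2-TZVP, the pentafluorophenyl member one of -44.8 kcal/mol, so that the 1,3-dioxolan-2-yl member lies 6.4 kcal/mol lower.

The difference, the pentafluorophenyl member's reaction energy less the 1,3-dioxolan-2-yl member's, is what a formal exchange would cost or give: the pentafluorophenyl member's reaction forwards together with the 1,3-dioxolan-2-yl member's backwards.

The 1,3-dioxolan-2-yl member's reaction energy shifts by +18.2 kcal/mol between B3LYP-D3(BJ)/def2-SVP and B3LYP-D3(BJ)/def2-TZVP; the pentafluorophenyl member's shifts by +17.6 kcal/mol: the difference goes from +7.0 kcal/mol to +6.4 kcal/mol, a change of 0.6 kcal/mol.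

Within the class (566 counted pairs from 461 reactions), a reaction energy shifts by 18.9 kcal/mol in the median, a difference by 0.6 kcal/mol (sizes only); eight in ten differences change by 1.3 kcal/mol at most; of 435 pairs with a lower member at B3LYP-D3(BJ)/def2-SVP, that member is still the lower at B3LYP-D3(BJ)/def2-TZVP in 389, the other one in none, and the call is too close in 46; that count includes this pair.

If a further pair from the class is to be judged, estimate the difference at B3LYP-D3(BJ)/def2-TZVP by the one at B3LYP-D3(BJ)/def2-SVP; eight times out of ten the two lie within 1.3 kcal/mol; of the 435 ranked pairs the ranking survives in 389; one reaction energy alone shifts by 18.9 kcal/mol in the median, at least double the 0.6 kcal/mol of a difference; the accuracy of either level is not what these counts test.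

This pair: a change of 0.6 kcal/mol in the difference, within the 1.3 kcal/mol that covers eight pairs in ten; the 1,3-dioxolan-2-yl member stays the lower member, at B3LYP-D3(BJ)/def2-SVP and at B3LYP-D3(BJ)/def2-TZVP.

How often such an estimate holds was counted on some computed cases of the class; for further cases it may hold less often.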